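`N#C[C:10]1=[C:11](C#N)[C@@H:8]2[CH2:2][CH2:9][C@H:7]1[CH:1]=[C:3]2c1ncco1`

A cyano group sits on C10, a second cyano group on C11, and an oxazole ring on C3, in the reaction `N#C[C:10]1=[C:11](C#N)[C@@H:8]2[CH2:2][CH2:9][C@H:7]1[CH:1]=[C:3]2c1ncco1>>N#C[c:10]1[c:11](C#N)[cH:8][c:3](-c2ncco2)[cH:1][cH:7]1.[CH2:2]=[CH2:9]`. The step drawn here, read from left to right, is a retro-Diels-Alder loss of an alkene from a bicyclooctadiene to an arene.

What holds the reactant together? C8 and C7 are its two bridgeheads, each with one hydrogen. Three bridges of two carbons link them. One bridge is C11 and C10, joined by a double bond. The second is C3 and C1, joined by another double bond. The third is the saturated pair C2 and C9, two methylene groups. C8 is bonded to C11, C3 and C2, and C7 is bonded to C10, C1 and C9.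

What does each of the other reacting atoms carry? C10 and C11 bear no hydrogen, only their cyano groups. C3 also bears no hydrogen, and its oxazole ring is attached through the carbon lying between the ring nitrogen and the ring oxygen. C1 bears one hydrogen.

Which bonds break? Two do: C8-C2 and C7-C9. These are the links that tie the methylene pair to the bridgeheads. C9-C2 rises to a double bond. The pair leaves as ethene, `C=C`.

What becomes of the remaining carbons? The reactant holds a six-membered carbon ring that runs through both double bonds. Its atoms, in order, are C8, C11, C10, C7, C1 and C3. C8-C11, C8-C3, C10-C7 and C7-C1, single as drawn in the reactant, gain double-bond character. C11-C10 and C1-C3, double as drawn, become ring bonds of the arene. That ring is the new benzene ring of `N#C[c:10]1[cH:7][cH:1][c:3](-c2ncco2)[cH:8][c:11]1C#N`, where the oxazole ring on C3 stands opposite C10.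

Both barriers are electronic energies in the gas phase, counted from the reactant at its lowest located minimum, on geometries from B3LYP-D3(BJ)/def2-SVP. This step's barrier is 31.0 kcal/mol at B3LYP-D3(BJ)/def2-SVP and 36.9 kcal/mol at ωB97M-V/def2-TZVP: it moves by +5.9 kcal/mol. Eight of ten of the 78 steps of its class computed alike show a move between +6.0 kcal/mol and +8.0 kcal/mol, with a median of +6.8 kcal/mol: this step lies under the lower end of that span. Add the class's median to a barrier at B3LYP-D3(BJ)/def2-SVP: in eight of ten or more of these steps the sum lay within 1.2 kcal/mol of the barrier at ωB97M-V/def2-TZVP; on a next step of the class allow for as much. Tried on this step: 37.8 kcal/mol expected, 36.9 kcal/mol found at ωB97M-V/def2-TZVP: off by 0.9 kcal/mol, inside the allowance.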